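`F[C:7]([CH:4]=[CH2:8])=[CH2:9].CNC(=O)[CH:1]=[CH2:5]`

On each diene the group that varies sits on C7, the inner carbon bonded to C9 and to C4, while the methylamide group sits on C1 of the alkene `C=CC(=O)NC`. C7 itself forms no new bond, yet it stands directly beside C9, a methylene end that does. The fluoro member shows the common reaction: `F[C:7]([CH:4]=[CH2:8])=[CH2:9].CNC(=O)[CH:1]=[CH2:5]>>CNC(=O)[C@@H:1]1[CH2:9][C:7](F)=[CH:4][CH2:8][CH2:5]1`. Two bonds form, C8-C5 and C9-C1, and the reacting atoms make a ring of six atoms at the transition state. C4-C7 rises to a double bond; C8-C4 drops to a single bond, and so do C7-C9 and C5-C1. The five dienes are `[CH2:8]=[CH:4][C:7](=[CH2:9])F`, `[CH2:8]=[CH:4][C:7](=[CH2:9])Br`, `[CH2:8]=[CH:4][C:7](=[CH2:9])Cl`, `[CH2:8]=[CH:4][C:7](=[CH2:9])C` and `[CH2:8]=[CH:4][C:7](=[CH2:9])C(F)(F)F`. The fluoro, bromo and chloro members carry a halogen atom directly on C7, whereas the methyl and trifluoromethyl members attach a carbon there.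

From the structures one would expect the ranking to depend on how each group alters the diene facing the amide-activated alkene. The forecaster expected that the methyl group would give the lowest barrier as a mild donor. The forecaster reasoned that bromine would pull weakest of the halogens and would help through its polarizability. Chlorine should pull harder and should sit just above bromine. Fluorine should pull hardest and should be the slowest halogen because its lone-pair donation would fall short at C9. The forecaster thought that the trifluoromethyl group would deplete the diene as a pure withdrawer and would give the highest barrier of all.

The level is ωB97M-V/def2-TZVP//B3LYP-D3(BJ)/def2-SVP in the gas phase and the energies are given in electronic energy, unless something else is named; a barrier is counted from the separated molecules. The members are compared by their endo transition states, and the exo ones are left out. On the barriers themselves, the blind forecast that the barriers would rise in the order the methyl member, the bromo member, the chloro member, the fluoro member and the trifluoromethyl member does not hold: in rising order of the barrier in electronic energy above the separated molecules at ωB97M-V/def2-TZVP//B3LYP-D3(BJ)/def2-SVP in the gas phase: the trifluoromethyl member, 15.2 kcal/mol; the bromo member, 17.6 kcal/mol, and the chloro member, 18.0 kcal/mol, and the methyl member, 18.0 kcal/mol, about the same; the fluoro member, 19.3 kcal/mol. Across the series the calculation finds a range of 4.1 kcal/mol between the lowest and the highest value of the barrier in electronic energy above the separated molecules at ωB97M-V/def2-TZVP//B3LYP-D3(BJ)/def2-SVP in the gas phase in the series.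

What do the saddle points look like? The optimised structures have lengths of 2.12 Å for C8-C5 and 2.40 Å for C9-C1 at the transition state of the fluoro member, along with lengths of 2.12 Å for C8-C5 and 2.40 Å for C9-C1 at the transition state of the methyl member. For the trifluoromethyl member, C8-C5 at the transition state of the trifluoromethyl member, 2.18 Å, is shorter than C9-C1, 2.38 Å. The remaining two saddle points have lengths of 2.15 Å for C8-C5 and 2.38 Å for C9-C1 at the transition state of the bromo member and lengths of 2.15 Å for C8-C5 and 2.38 Å for C9-C1 at the transition state of the chloro member. The bond orders are of Wiberg's kind, in the IAO basis, at B3LYP-D3(BJ)/def2-SVP. In terms of bond order, C8-C5 has made 38% of its change in bond order at the transition state of the trifluoromethyl member, and C9-C1 has made 28% of its change in bond order. For comparison, C8-C5 has made 43% of its change in bond order at the transition state of the methyl member, and C9-C1 has made 29% of its change in bond order. The transition state is early in all five members.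

The energy of the whole transformation is the next quantity. The calculation gives a reaction energy for the trifluoromethyl member of -50.7 kcal/mol in electronic energy between the separate, relaxed molecules of the two sides at ωB97M-V/def2-TZVP//B3LYP-D3(BJ)/def2-SVP in the gas phase. Beside it stands a reaction energy for the bromo member of -48.5 kcal/mol in electronic energy between the separate, relaxed molecules of the two sides at ωB97M-V/def2-TZVP//B3LYP-D3(BJ)/def2-SVP in the gas phase. Then comes a reaction energy for the chloro member of -48.3 kcal/mol in electronic energy between the separate, relaxed molecules of the two sides at ωB97M-V/def2-TZVP//B3LYP-D3(BJ)/def2-SVP in the gas phase. The list goes on with a reaction energy for the fluoro member of -47.3 kcal/mol in electronic energy between the separate, relaxed molecules of the two sides at ωB97M-V/def2-TZVP//B3LYP-D3(BJ)/def2-SVP in the gas phase. The fifth value is a reaction energy for the methyl member of -47.1 kcal/mol in electronic energy between the separate, relaxed molecules of the two sides at ωB97M-V/def2-TZVP//B3LYP-D3(BJ)/def2-SVP in the gas phase. Does the reaction energy go along with the barrier here?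

Among the five members, in every pair that differs in both, the lower barrier in electronic energy above the separated molecules at ωB97M-V/def2-TZVP//B3LYP-D3(BJ)/def2-SVP in the gas phase goes with the lower reaction energy between the separate, relaxed molecules of the two sides; in two further pairs the barrier differs though the reaction energy does not.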